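`C/[N:4]=[N+:9](\C)[N-:2]c1ccccc1Cl.C[C:3]#[CH:8]`

Notes to self. The ring of atoms where the bonds change: N4, N9, N2, C3 and C8 are the reacting atoms, and at the saddle point they form a ring of five atoms. The reaction as drawn is `C/[N:4]=[N+:9](\C)[N-:2]c1ccccc1Cl.C[C:3]#[CH:8]>>C[N:4]1[N:9](C)[N:2](c2ccccc2Cl)[C:3](C)=[CH:8]1`. As drawn, from left to right, this step is a 1,3-dipolar cycloaddition of an azimine to an alkyne.

Take the two partners one at a time. The azimine is `C/[N:4]=[N+:9](\C)[N-:2]c1ccccc1Cl`, an open chain of three nitrogens, N4, N9 and N2. N4 carries a methyl group and is double-bonded to N9. N9 carries the second methyl group and the formal plus charge, and it is single-bonded to N2. N2 carries the formal minus charge and the aryl group, a phenyl ring with a chlorine on the ring carbon next to the carbon bound to N2. The two chain ends therefore differ: methyl on N4, aryl on N2, and the middle nitrogen bears a group of its own as well.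

The alkyne is `C[C:3]#[CH:8]`, propyne. C3 carries a methyl group, C8 carries a hydrogen, and C8-C3 is drawn as a triple bond.

Now the bonds. Two bonds form. N4-C8 joins the methyl-bearing end of the nitrogen chain to the hydrogen-bearing alkyne carbon, and N2-C3 joins the aryl-bearing end to the methyl-bearing alkyne carbon. N4-N9 drops to a single bond. C8-C3 is drawn as a double bond in the product. N9-N2 is drawn single on both sides. Nothing breaks as drawn. The formal charges on N9 and N2 are gone, and the product is drawn neutral: `C[N:4]1[N:9](C)[N:2](c2ccccc2Cl)[C:3](C)=[CH:8]1`.

Walking round that drawn ring of five atoms: N4, N9, N2, C3, C8 and back to N4. Each of the three ring nitrogens keeps its group, methyl on N4, methyl on N9, aryl on N2. C3 keeps its methyl group and C8 its hydrogen.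

The question for these notes: how far have N4-C8 and N2-C3 come at the saddle point?

A bond's progress is the share made of its change in Wiberg bond order from end to end of the path; the energies, electronic, in the gas phase, at B3LYP-D3(BJ)/def2-SVP, count from the complex of the two partners. The barrier comes to 20.5 kcal/mol, the reaction energy to -38.7 kcal/mol. The saddle point in numbers: N4-C8 1.99 Å (bond order 0.42) and N2-C3 2.32 Å (bond order 0.26). On the mean the two forming bonds have come 33% of their way at the saddle point; the 158 steps of its class computed alike show a median of 30%, eight of ten between 28% and 32%: this step lies at the upper edge of that span, within a point of its end. Cut in two at their median reaction energy, -51.5 kcal/mol, these steps stand so: the more downhill half has its saddle points at a median of 29%, the other half at 30%: within a point of each other: in this class the two halves do not part; this step is of the less downhill half. Three classes computed alike, in the order of their median reaction energies, each with that median and with the median of how far the bonds have come at its saddle points: this step's own class, 158 steps: -51.5 kcal/mol, 30%; 342 steps of the kind a [2+2] cycloaddition of a ketene with a carbonyl compound to a beta-lactone: -30.7 kcal/mol, 34%; 409 steps of the kind a retro-hetero-Diels-Alder loss of carbon dioxide from a 3,6-dihydro-2-pyranone to a diene: -0.4 kcal/mol, 53%. A next step of this step's class has 2 points to allow for around the class's median: eight of ten or more of its steps keep within that.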